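Follow the reaction `C/[CH:1]=[S+:4]/[O-:2].CC(C)(C)[C:5]#[CH:6]>>CC(C)(C)[C:5]1=[CH:6][O:2][S:4][C@@H:1]1C` from the reactant end to the product end, and state where its transition state lies and how high its barrier is.

Answer: begin with the two partners as drawn. In `C/[CH:1]=[S+:4]/[O-:2]`, C1 carries a methyl group and one hydrogen and is joined by a double bond to S4. S4 bears a formal positive charge and is singly bonded to O2, which bears a formal negative charge. C1 and O2 are the two ends of a chain of three atoms, with S4 in the middle. In `CC(C)(C)[C:5]#[CH:6]`, C5 carries a tert-butyl group, C6 carries one hydrogen, and a triple bond joins the two.

In the product, `CC(C)(C)[C:5]1=[CH:6][O:2][S:4][C@@H:1]1C`, the methyl group stands on C1, the tert-butyl group stands on C5, and the hydrogen stands on C6. Two bonds form. C1-C5 joins the carbon with the methyl group to the carbon with the tert-butyl group, and O2-C6 joins the oxygen to the alkyne carbon with the hydrogen. C1-S4 drops to a single bond, and C5-C6, drawn triple in the alkyne, stands as a double bond in the product. The new ring has five members: three carbons, one sulfur and one oxygen. Read around it, the atoms run C1, C5, C6, O2, S4 and back to C1.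

As drawn, from left to right, this step is a 1,3-dipolar cycloaddition of a sulfine (a thiocarbonyl oxide) to an alkyne.

The path itself comes next. For all the numbers here, the level is B3LYP-D3(BJ)/def2-SVP in the gas phase and the energies are given in electronic energy, unless something else is named; a barrier is counted from the complex of the two partners. Throughout, by bond order is meant the Wiberg bond order in the IAO basis.

The pairs of atoms to watch are C1 with C5 and O2 with C6. At 25% of the stretch of the path in which the bonds change the electronic energy at B3LYP-D3(BJ)/def2-SVP in the gas phase is 20.2 kcal/mol above the complex of the two partners, with C1-C5 at 2.51 Å (bond order 0.18), O2-C6 at 2.16 Å (0.21).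

Where does the transition state lie? The transition state comes at 37% of the stretch of the path in which the bonds change. Judged by how far the bond changes have come, the transition state is early.

How high is the barrier? The calculation gives a barrier in electronic energy above the complex of the two partners at B3LYP-D3(BJ)/def2-SVP in the gas phase that comes to 22.1 kcal/mol. Beside it stands a barrier in electronic energy above the complex of the two partners at ωB97M-V/def2-TZVP//B3LYP-D3(BJ)/def2-SVP in the gas phase that comes to 30.1 kcal/mol. The path runs in one stage.

The bonds to read again are C1-C5 and O2-C6, the two that close the ring. At 77% of the stretch of the path in which the bonds change the electronic energy at B3LYP-D3(BJ)/def2-SVP in the gas phase is 10.0 kcal/mol below the complex of the two partners, with C1-C5 at 1.97 Å (bond order 0.82), O2-C6 at 1.55 Å (0.92). At 77% of that stretch the path is not yet at its end: the energy there lies 43.8 kcal/mol above the minimum at the product end of the path. The step has a reaction energy of -53.8 kcal/mol in electronic energy between the minima at the two ends of the path at B3LYP-D3(BJ)/def2-SVP in the gas phase. A basis as small as def2-SVP describes oxidised sulfur poorly. With the geometries unchanged, a better level, ωB97M-V/def2-TZVP, gives this step a reaction energy of -43.9 kcal/mol.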